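Around the reacting atoms of `[H]/N=[C:2](\[NH2:8])[N:6](C)[C:1](=C)C>>C[N:6]=[C:2]=N.C=[C:1](C)[NH2:8]` the drawing shows a guanidine: the central carbon C2 carries an imino nitrogen with one hydrogen, the amino nitrogen N8 and the tertiary nitrogen N6, and N6 bears a methyl group and the alkene carbon C1, which in turn carries a methyl group and a methylene end. The bonds that change in this step: a carbon-nitrogen bond forms, two carbon-nitrogen bonds break and a carbon-nitrogen single bond becomes a double bond; the members of its class, steps that start from one molecule, drawn from a public data set and recomputed here, share this pattern. Of a structure only the changing bonds, and which of them have an atom in common, decide on membership; 10 non-hydrogen atoms is the largest member's size. N6 holds three carbons in the reactant: C2, C1 and its methyl carbon. C1 carries no hydrogen, and N8 carries two. The amino nitrogen N8 changes partner in this step: C2-N8 breaks and C1-N8 forms, while N6-C1 breaks and N6-C2 rises to a double bond. At the saddle point the reacting atoms C1, N6, C2 and N8 form a ring of four atoms. One molecule gives two. In the carbodiimide `C[N:6]=[C:2]=N`, C2 stands between N6 and the imino nitrogen with a double bond to each, and N6 now bears a methyl group and C2 alone. In the enamine `C=[C:1](C)[NH2:8]`, the alkene carbon C1 now bears the amino group of N8 in place of N6. Geometries from B3LYP-D3(BJ)/def2-SVP; on them electronic energies in the gas phase, barriers from the minimum at the reactant end of the path. At B3LYP-D3(BJ)/def2-SVP this step's barrier is 69.4 kcal/mol, at ωB97M-V/def2-TZVP 69.8 kcal/mol: a move by +0.4 kcal/mol. Of its class 162 steps are computed alike: for them that move has a median of +0.1 kcal/mol, and eight of ten lie between -2.4 kcal/mol and +4.5 kcal/mol: this step lies inside that span. The class's median move is small, +0.1 kcal/mol, so it is the allowance that counts; for a next step of this class computed alike, add the class's median to its barrier at B3LYP-D3(BJ)/def2-SVP and allow 4.4 kcal/mol either way for the barrier at ωB97M-V/def2-TZVP: the sum lay that near in eight of ten or more of the steps counted. If nothing is added, this step's barrier at B3LYP-D3(BJ)/def2-SVP is 0.4 kcal/mol off the one at ωB97M-V/def2-TZVP; adding the median gives 69.5 kcal/mol and leaves 0.3 kcal/mol: within the allowance. This step is one of the 162 steps counted.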